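`[H]/[N:2]=[CH:9]/N.C[C:3]1([NH2:8])C[CH2:7]1`

C9-C7 has to form. N2-H8 has to form. C7-C3 has to break. N8-H8 has to break. That is my list of four, and I write the reaction beside it: `[H]/[N:2]=[CH:9]/N.C[C:3]1([NH2:8])C[CH2:7]1>>[H]/[N:8]=[C:3](\C)C[CH2:7][CH:9](N)[NH2:2]`.

Now I read the partners. In `[H]/[N:2]=[CH:9]/N`, C9 carries N2 by a double bond and also holds an amino group. N2 carries one hydrogen. In `C[C:3]1([NH2:8])C[CH2:7]1` I see a three-membered ring. C3 is a ring carbon, and it bears a methyl group and the nitrogen N8. C7 is a ring methylene bonded to C3. H8 is bonded to N8.

So I track two transfers. C7 moves from C3 to C9. H8 moves from N8 to N2. Two more bonds change with them. C3-N8 rises to a double bond. C9-N2 drops to a single bond. I count the atoms: C9, C7, C3, N8, H8 and N2 make a ring of six atoms at the transition state.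

The product is `[H]/[N:8]=[C:3](\C)C[CH2:7][CH:9](N)[NH2:2]`, an open chain. The three-membered ring is gone. C3 keeps its methyl group and now has a double bond to N8. C9 keeps its amino group and carries a second nitrogen, N2.

Two things are open. Where along the path does the transition state lie? Do these bonds change together, or one after the other?

I set my terms now. Bond orders are Wiberg bond orders in the IAO basis. As for the energies, unless something else is named, an energy here is an electronic energy at B3LYP-D3(BJ)/def2-SVP in the gas phase, and a barrier is counted from the complex of the two partners.

I take a point on the climb and look at C7-C3, C9-C7 and the two bonds to H8. 25% into the stretch of the path in which the bonds change, the electronic energy at B3LYP-D3(BJ)/def2-SVP in the gas phase stands at 42.2 kcal/mol above the complex of the two partners; C9-C7 is 2.84 Å long (bond order 0.03), N2-H8 is 1.84 Å long (0.11), C7-C3 is 2.17 Å long (0.53), N8-H8 is 1.04 Å long (0.80).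

Next I look for the top of the path. Where is it? The transition state comes at 58% of the stretch of the path in which the bonds change. I want a verdict on its position too. Judged by how far the bond changes have come, the transition state is central. I also want the atoms at that top, so I read the same four bonds there. 58% into the stretch of the path in which the bonds change, the electronic energy at B3LYP-D3(BJ)/def2-SVP in the gas phase stands at 53.8 kcal/mol above the complex of the two partners; C9-C7 is 2.38 Å long (bond order 0.30), N2-H8 is 1.51 Å long (0.29), C7-C3 is 2.39 Å long (0.17), N8-H8 is 1.15 Å long (0.61).

How high is that top? For the height I have a barrier in electronic energy above the complex of the two partners at B3LYP-D3(BJ)/def2-SVP in the gas phase that comes to 53.8 kcal/mol. Beside it stands a barrier in electronic energy above the complex of the two partners at ωB97M-V/def2-TZVP//B3LYP-D3(BJ)/def2-SVP in the gas phase that comes to 59.6 kcal/mol.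

Now the sequence. I compare the ring bond with each of the other three in turn. Along the path C7-C3 changes before C9-C7. Along the path C7-C3 changes before N2-H8. Along the path N8-H8 lags behind C7-C3. Where does the ring bond pass its midpoint? C7-C3 is half changed at 31% of the stretch of the path in which the bonds change. And the new carbon-carbon bond? C9-C7 is half changed at 64% of that stretch. The two bonds to H8 are my next pair. Along the path N8-H8 and N2-H8 change together. Is there one stage here, or are there two? Along the path the bonds change in one stage.

Then I go on past the top and read the same four bonds again. 75% into the stretch of the path in which the bonds change, the electronic energy at B3LYP-D3(BJ)/def2-SVP in the gas phase stands at 31.4 kcal/mol above the complex of the two partners; C9-C7 is 2.18 Å long (bond order 0.67), N2-H8 is 1.05 Å long (0.76), C7-C3 is 2.44 Å long (0.02), N8-H8 is 1.66 Å long (0.15). At 75% of that stretch the path is not yet at its end: the energy there lies 42.7 kcal/mol above the minimum at the product end of the path. The calculation gives a reaction energy in electronic energy between the minima at the two ends of the path at B3LYP-D3(BJ)/def2-SVP in the gas phase that comes to -11.3 kcal/mol.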